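I take the reaction as drawn: `CC(OC(=O)N[C@@H]([C@@H](C)CC)[CH:5]=[O:6])(C)C.[C:7]1([N:9]2CCC[C@H]2[C:1]([OH:11])=O)CCCC[CH:3]=1>>C1CC/[C:7](=[N+:9]2/[C@@H](CCC2)[C:1](=O)[O-:11])[C@H:3](C1)[C@@H:5]([C@@H](NC(=O)OC(C)(C)C)[C@H](CC)C)[OH:6]`. In the substrate, C5 is the aldehyde carbon, double-bonded to O6 and carrying one hydrogen. The carbon next to C5 bears a carbamate nitrogen and a sec-butyl group. In the cyclohexanone proline enamine, C3 is a ring carbon double-bonded to C7, and C7 carries N9. N9 belongs to the proline ring. The ring carbon next to N9 bears the acid group: C1 with O11, and H11 on O11.

Now I compare the two sides. C5-C3 forms. O6-H11 forms. H11-O11 breaks. C7-C3 becomes single, and so does C5-O6. N9-C7 becomes a double bond. As drawn, the step is an addition of a proline enamine to an aldehyde.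

Two questions stand open. How high is the saddle point of this step? And which of several numbers do I call its barrier?

I fix the convention now: the zero is the isolated molecules, with gas-phase electronic energy, save where noted. A neural network potential named OrbMol v2 gave both geometries and energies.

I begin with the bare electronic energy. The saddle point carries a 3.8 kcal/mol barrier, in electronic energy, above the separated molecules. The path started from a single initial conformer.

Next comes free energy, with the low modes treated after Grimme. That treatment counts each vibration as something between an oscillator and a free rotor, and the softer the vibration, the closer to the rotor. Free energy (1 atm, 298 K, Grimme's treatment of low modes) in place of electronic energy lifts the barrier from the isolated molecules by 16.5 kcal/mol. The saddle point now carries a 20.3 kcal/mol barrier, in free energy, above the isolated molecules.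

I go back to electronic energy and ask about the zero. Does the count begin from the two molecules apart, or from the pair they form? I have used the first, and now I take the second. The electronic barrier is 10.1 kcal/mol higher from the complex of the two partners than from the separated molecules. The same saddle point then carries a 13.9 kcal/mol barrier, in electronic energy, above the complex of the two partners.

Last, the product side. This step has a -4.1 kcal/mol reaction energy, in electronic energy, from one end of the path to the other (the zero here is the complex, not the separate molecules). The potential was trained to match ωB97M-V/def2-TZVPD. The energy of the saddle point was lowered by three tenths of a kcal/mol, a correction fitted to DFT on steps of this kind.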